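Begin with what the forecaster could see, and what it could not. It had the structures, the bonds that change, the level, the medium and the questions asked. It saw no number of the calculation. You get the same view. The step, as drawn, is `NC(=O)/[CH:2]=[CH:7]/[CH:9]=[CH:1]/CCCC[CH:5]=[CH2:3]>>NC(=O)[C@@H:2]1[CH2:3][C@@H:5]2CCCC[C@@H:1]2[CH:9]=[CH:7]1`. The step drawn here, read from left to right, is an intramolecular Diels-Alder reaction.

Read the left side with me. C2 carries the primary amide group. C2 is double-bonded to C7, C7 is joined by a single bond to C9, and C9 is double-bonded to C1. From C1 a chain of four methylene carbons runs to C5, and C5 is double-bonded to the terminal carbon C3. What must change? Two bonds form, C1-C5 and C2-C3. C1-C9, C7-C2 and C5-C3 drop to single bonds, and C9-C7 rises to a double bond. The product as drawn has two fused six-membered rings.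

What would someone reason from this alone? Take the two new bonds. The forecaster reasoned that the tether would hold C1 and C5 close. The forecaster thought the diene end remote from the carbonyl would carry the larger coefficient in the accepting orbital. It expected C1-C5 to be the shorter and more developed of the pair. It judged the amide-bearing carbon C2 to be a poorer partner for bond formation. It expected C2-C3 to stay longer. The forecaster concluded with a value for each of the two lengths.

How high should the barrier be? The forecaster judged a terminal alkene without activating groups to be a sluggish partner. It expected the single amide to make up for that only in part. The forecaster argued that the tether would remove some translational cost. It also expected a cost from the four-carbon chain, which would have to fold to bring C5 over C1. The forecaster concluded with one figure for the barrier after weighing these.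

And where on the path should the saddle point sit? The forecaster reasoned that the forming bonds would still be some way from their product values. It thought the pi bonds would be only partly reorganised. It concluded that the transition state would be central.

Now open the calculation. The optimised saddle point has a single imaginary frequency of 498i cm-1, and the path runs in one stage. What about the lengths? Take C1-C5. The optimised structure has C1-C5 at 2.25 Å at the transition state. The forecast of 2.15 Å for C1-C5 is 0.10 Å shorter than the calculated value and counts as a hit. Now its partner. The calculation has C2-C3 at 2.27 Å. The forecast of 2.40 Å for C2-C3 is 0.13 Å longer than the calculated value and counts as a hit. C1-C5 at the transition state, 2.25 Å, and C2-C3, 2.27 Å, are about the same. For scale, the finished product has C1-C5 at 1.56 Å at the product end of the path and C2-C3 at 1.54 Å.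

How far have the bonds come? For that question, by bond order is meant the Wiberg bond order in the IAO basis, by charge the IAO charge, at B3LYP-D3(BJ)/def2-SVP. The saddle point carries a bond order of 0.35 for C1-C5 at the transition state and a bond order of 0.35 for C2-C3. Around the new bonds it has a bond order of 1.41 for C9-C7 and a bond order of 1.46 for C1-C9. The remaining two are a bond order of 1.44 for C7-C2 and a bond order of 1.53 for C5-C3. As for progress, C1-C5 has made 36% of its change in bond order, and C2-C3 has made 35% of its change in bond order. On average the two forming bonds stand at 36% of their change in bond order. The blind forecast that the transition state would be central does not hold: the saddle point is early.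

That leaves the energies. From here on, energies are given in electronic energy at ωB97M-V/def2-TZVP//B3LYP-D3(BJ)/def2-SVP in the gas phase and a barrier is counted from the minimum at the reactant end of the path, unless something else is named. Across the whole step the calculation has a -39.8 kcal/mol reaction energy at ωB97M-V/def2-TZVP//B3LYP-D3(BJ)/def2-SVP in the gas phase, in electronic energy, between the minima at the two ends of the path. What does a medium do to the climb? At B3LYP-D3(BJ)/def2-SVP, in electronic energy, a conductor-like polarizable continuum model of toluene in place of the gas phase moves the barrier, counted from the reactant at its lowest located minimum, by 0.5 kcal/mol: the two values count as about the same. Likewise, at B3LYP-D3(BJ)/def2-SVP, in electronic energy, the SMD (solvation model based on density) continuum model of acetonitrile in place of the gas phase moves the barrier, counted from the reactant at its lowest located minimum, by 0.7 kcal/mol: the two values count as about the same. And how high is the climb itself? One set of structures, the saddle point and the minima on both sides as optimised at B3LYP-D3(BJ)/def2-SVP, gives a barrier in electronic energy above the minimum at the reactant end of the path in the gas phase of 19.4 kcal/mol at B3LYP-D3(BJ)/def2-SVP, 23.3 kcal/mol at M06-2X/6-311+G(d,p), 23.8 kcal/mol at ωB97X-D/def2-SVP, 26.9 kcal/mol at ωB97X-D/def2-TZVP and 25.3 kcal/mol at ωB97M-V/def2-TZVP. The blind forecast of 26.0 kcal/mol for the barrier in electronic energy above the minimum at the reactant end of the path at ωB97M-V/def2-TZVP//B3LYP-D3(BJ)/def2-SVP in the gas phase lies 0.7 kcal/mol over the calculated value and counts as a hit.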